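Let us put the step on the board: `O=C[C@H]1[C@H](Cl)[C@@H:4]2[CH:2]=[CH:7][C@H:6]1[C:9](=O)[O:3]2>>O=[C:9]=[O:3].O=C[C@H]1[C@H](Cl)[CH:4]=[CH:2][CH:7]=[CH:6]1`. The step drawn here, read from left to right, is a retro-Diels-Alder loss of carbon dioxide from the bicyclic adduct of a 2-pyrone and an alkene.

On first sight the forecaster pictured one single event that would release carbon dioxide from the bicyclic frame.

Let us read the drawing with care before we go on with that thought. C4 and C6 are the bridgeheads, and three bridges of two atoms join them. One bridge is C2 and C7, one is O3 and C9, and one is the pair of carbons that carry the chlorine and the aldehyde group. The chlorine-bearing carbon is bonded to C4, and the aldehyde-bearing carbon is bonded to C6. C6-C9 breaks, and C4-O3 breaks. C2-C4 rises to a double bond, C6-C7 rises to a double bond, C7-C2 drops to a single bond, and O3-C9 rises to a double bond. What remains of the frame is a six-membered ring holding a diene, with the chlorine and the aldehyde group still on their carbons.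

Now back to the forecaster, who had only this drawing to go on. The forecaster reasoned that the barrier would be set by the cost of stretching two single bonds in a rigid frame before the new pi system had formed. The forecaster assumed that the aldehyde and chlorine substituents would change that barrier only slightly, since neither would conjugate into the forming diene. The forecaster reasoned that C4-O3 would be the more stretched of the two bonds, since the ester oxygen could carry developing negative charge and C4 could gain allylic character. C6-C9 should break more reluctantly and stay the shorter of the two while still being clearly extended. The forecaster concluded that two stretched bonds and unfinished pi bonds would place the transition state around the middle of the path.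

Now we open the calculation and look at the geometry. The optimised transition state has a single imaginary frequency of 503i cm-1. Of the stretching of the two breaking bonds in the imaginary mode, C6-C9 makes up 65%.

How far has each breaking bond stretched? We begin with C6-C9 at 1.53 Å at the reactant end of the path, and we go on to C6-C9 at 1.78 Å at the transition state. The forecast of 2.15 Å for C6-C9 was 0.37 Å too long.

The other bond starts from C4-O3 at 1.45 Å at the reactant end of the path and arrives at C4-O3 at 2.19 Å at the transition state. The forecast of 2.20 Å for C4-O3 was 0.01 Å too long, which counts as a hit.

We come to the energies, and unless the sentence names something else, read every energy as electronic energy at ωB97M-V/def2-TZVP on geometries from B3LYP-D3(BJ)/def2-SVP in the gas phase and every barrier as measured from the reactant at its lowest located minimum. For the balance of the whole step, the calculation finds a reaction energy that comes to -4.3 kcal/mol between the separate, relaxed molecules of the two sides, in electronic energy at ωB97M-V/def2-TZVP//B3LYP-D3(BJ)/def2-SVP in the gas phase. How high is the pass between the two sides? Here we have a barrier that comes to 38.7 kcal/mol above the reactant at its lowest located minimum, in electronic energy at ωB97M-V/def2-TZVP//B3LYP-D3(BJ)/def2-SVP in the gas phase. The blind forecast of 33.0 kcal/mol for the barrier in electronic energy above the reactant at its lowest located minimum at ωB97M-V/def2-TZVP//B3LYP-D3(BJ)/def2-SVP in the gas phase was 5.7 kcal/mol too low.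

What remains is the look of the transition state, and for that we need one more convention: charges are IAO charges and bond orders are Wiberg bond orders in the IAO basis, at B3LYP-D3(BJ)/def2-SVP. The two breaking bonds show C6-C9 with a bond order of 0.60 at the transition state and C4-O3 with a bond order of 0.26. On the ring, the computed structure has C2-C4 with a bond order of 1.43 and C6-C7 with a bond order of 1.26. The remaining bonds on our list show C7-C2 with a bond order of 1.46 and O3-C9 with a bond order of 1.50.

How much of the change in bond order has each breaking bond covered? C6-C9 has covered 36% of the way to its product bond order, and C4-O3 has covered 71% of the way to its product bond order. At the transition state, C6-C9 is less advanced than C4-O3, and along the path C4-O3 changes before C6-C9. The path runs in one stage. On average the two breaking bonds stand at 53% of their change in bond order at the transition state. The blind forecast that the transition state would be central holds: this is a central transition state.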